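Bonds to make and break in `OC[NH:3][O:1][CH3:5]>>OC[N@@H+:3]([O-:1])[CH3:5]`: C5-N3 forms, C5-O1 breaks. The bonds that change in this step: a carbon-nitrogen bond forms and a carbon-oxygen bond breaks; the members of its class, steps that start from one molecule, drawn from two public data sets and recomputed here, share this pattern. Membership goes by the changing bonds and by which of them share an atom, not by what else the molecule bears; the largest member has 10 non-hydrogen atoms.

Note to self, reading the drawing: the reactant is one open chain of five heavy atoms, running from a hydroxyl oxygen through a methylene carbon to N3, then O1, then the methyl carbon C5. Nothing in it carries a formal charge. N3 is a secondary nitrogen with three neighbours: its one hydrogen, the methylene carbon of the hydroxymethyl group, and O1. O1 is the middle atom of the reacting stretch, singly bonded to N3 on one side and to C5 on the other. The methoxy group is therefore a substituent on nitrogen. C5 has three hydrogens, and O1 is its single heavy neighbour. N3 and C5 share O1 as their common neighbour. In the product the new link is between C5 and N3. N3 now bears four groups (methyl, O1, hydrogen, hydroxymethyl), a formal positive charge and a configuration specified in the drawing. O1 has N3 as its one neighbour and bears a formal negative charge.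

In this class one molecule passes through the saddle point; level, geometries and harmonic frequencies: B3LYP-D3(BJ)/def2-SVP, gas phase; both barriers count from the minimum at the reactant end of the path. To the electronic barrier is added the change in zero-point energy, the energy that a molecule's vibrations keep even at absolute zero. This step's barrier goes from 76.0 kcal/mol in electronic energy to 74.2 kcal/mol with zero-point energy: by -1.8 kcal/mol. Over 111 counted steps of the class: a median correction of -1.9 kcal/mol, -2.2 kcal/mol to -1.4 kcal/mol for four in five; this step's correction lies inside that range. An estimate for a further step of the class: its electronic barrier with 1.9 kcal/mol taken off, give or take 0.5 kcal/mol; at least four counted steps in five bear that out. For this step the median correction gives 74.1 kcal/mol, the computed barrier 74.2 kcal/mol: a gap of 0.1 kcal/mol, inside the margin.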